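Groups on the reacting atoms, as drawn: `Br[C:6](COC/[CH:5]=[CH:3]/[CH:2]=[CH2:1])=[CH2:8]>>Br[C@:6]12COC[C@@H:5]1[CH:3]=[CH:2][CH2:1][CH2:8]2`. Bromine sits directly on C6, and C6 is double-bonded to C8, a methylene end. At the other end of the chain, C1 is also a methylene end, double-bonded to C2. C2 is joined to C3, and C3 is double-bonded to C5. C5 carries one hydrogen and the tether back to C6: a methylene group, the oxygen, then a second methylene group.

Which bonds have to change? Two new bonds form, C1-C8 and C5-C6. C1-C2, C3-C5 and C8-C6 each drop to a single bond, and C2-C3 rises to a double bond. The product has a six-membered carbon ring (C1, C2, C3, C5, C6, C8) sharing C5-C6 with a five-membered ring that holds the oxygen, and bromine remains on C6.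

The step drawn here, read from left to right, is an intramolecular Diels-Alder reaction.

The saddle point and the minima on both sides were optimised at B3LYP-D3(BJ)/def2-SVP, and every other level here is a single point on those geometries. At the saddle point the ring fusion is trans: the two rings meet at a reacting carbon-carbon bond, and the two atoms on its carbons that lie in neither ring are on opposite sides of that bond. How high is the barrier at the geometry's own level, and how far does the number differ at the others? What does the reaction energy come to at each one?

The level is B3LYP-D3(BJ)/def2-SVP in the gas phase, the energies are given in electronic energy and a barrier is counted from the reactant at its lowest located minimum, unless something else is named.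

The shifts come next, one functional after another, one basis set after another.

Going from B3LYP-D3(BJ)/def2-SVP to PBE0-D3(BJ)/def2-SVP//B3LYP-D3(BJ)/def2-SVP, in electronic energy in the gas phase, lowers the barrier, counted from the reactant at its lowest located minimum, by 2.2 kcal/mol.

Now the second basis set with that same name in front.

Going from B3LYP-D3(BJ)/def2-SVP to PBE0-D3(BJ)/def2-TZVP//B3LYP-D3(BJ)/def2-SVP, in electronic energy in the gas phase, moves the barrier, counted from the reactant at its lowest located minimum, by 0.9 kcal/mol: the two values count as about the same.

Two further levels remain.

Going from B3LYP-D3(BJ)/def2-SVP to ωB97M-V/def2-TZVP//B3LYP-D3(BJ)/def2-SVP, in electronic energy in the gas phase, raises the barrier, counted from the reactant at its lowest located minimum, by 4.0 kcal/mol.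

Going from B3LYP-D3(BJ)/def2-SVP to ωB97X-D/def2-TZVP//B3LYP-D3(BJ)/def2-SVP, in electronic energy in the gas phase, raises the barrier, counted from the reactant at its lowest located minimum, by 6.2 kcal/mol.

And the barriers themselves, in the same order, with the geometry's own level at the head?

With the saddle point and the minima on both sides kept as optimised at B3LYP-D3(BJ)/def2-SVP, the barrier in electronic energy above the reactant at its lowest located minimum in the gas phase comes to 22.8 kcal/mol at B3LYP-D3(BJ)/def2-SVP, 20.6 kcal/mol at PBE0-D3(BJ)/def2-SVP, 21.9 kcal/mol at PBE0-D3(BJ)/def2-TZVP, 26.8 kcal/mol at ωB97M-V/def2-TZVP and 29.0 kcal/mol at ωB97X-D/def2-TZVP.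

Now the other end of the path: where does the product lie relative to the reactant?

The step has a reaction energy of -32.8 kcal/mol between the reactant and the product, each at its lowest located minimum, in electronic energy at B3LYP-D3(BJ)/def2-SVP in the gas phase. Single points on the same geometries yield a reaction energy of -43.2 kcal/mol between the reactant and the product, each at its lowest located minimum, in electronic energy at PBE0-D3(BJ)/def2-SVP//B3LYP-D3(BJ)/def2-SVP in the gas phase and a reaction energy of -38.6 kcal/mol between the reactant and the product, each at its lowest located minimum, in electronic energy at PBE0-D3(BJ)/def2-TZVP//B3LYP-D3(BJ)/def2-SVP in the gas phase. The remaining two entries are a reaction energy of -36.4 kcal/mol between the reactant and the product, each at its lowest located minimum, in electronic energy at ωB97M-V/def2-TZVP//B3LYP-D3(BJ)/def2-SVP in the gas phase and a reaction energy of -34.0 kcal/mol between the reactant and the product, each at its lowest located minimum, in electronic energy at ωB97X-D/def2-TZVP//B3LYP-D3(BJ)/def2-SVP in the gas phase.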